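Notes to self on this one, groups first. In `COC(OC)[C@H:5]1[O:7][O:3][O:4][CH2:9]1>>[O+:4]([O-:3])=[CH2:9].COC(OC)[CH:5]=[O:7]`, C5 carries one hydrogen and a dimethoxymethyl group, and its ring neighbour C9 is a plain methylene end with two hydrogens. The step drawn here, read from left to right, is a cycloreversion of a primary ozonide to a carbonyl oxide and a carbonyl compound.

The reactant `COC(OC)[C@@H:5]1[CH2:9][O:4][O:3][O:7]1` is neutral, with no formal charges as drawn. Its ring has five members, in the sequence C5, O7, O3, O4, C9, and then back to C5. That puts three oxygens in an unbroken row, with O7 bonded to C5 and O3, O3 bonded to O7 and O4, and O4 bonded to O3 and C9. The two ring carbons are bonded directly to each other. C5 has four different substituents, namely hydrogen, the dimethoxymethyl group, O7 and C9, so it is a stereocentre as drawn. The dimethoxymethyl carbon stands outside the ring and bears two methoxy groups and a hydrogen; none of its bonds is among those that change.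

Two ring bonds break: C9-C5 between the carbons, and O3-O7 inside the oxygen row. That cuts the ring into two fragments, one holding C9, O4 and O3, the other holding C5 and O7. O3 and O4 stay bonded to each other, and every hydrogen stays on its carbon. C9-O4 rises to a double bond, and O7-C5 rises to a double bond. The carbonyl oxide `[O+:4]([O-:3])=[CH2:9]` is new in having C9 doubly bonded to O4, with a formal positive charge on O4 and a formal negative charge on the terminal O3. The carbonyl compound `COC(OC)[CH:5]=[O:7]` is new in having C5 doubly bonded to O7, and C5 now bears three substituents and is a stereocentre no more.

B3LYP-D3(BJ)/def2-SVP, gas phase, for energies, geometries and harmonic frequencies alike; in this class one molecule passes through the saddle point, and both barriers count from the reactant at its lowest located minimum. Vibrations keep half a quantum each even at absolute zero: the zero-point energy; its change on the way to the saddle point goes into the barrier. The barrier goes from 17.1 kcal/mol in electronic energy to 14.8 kcal/mol with zero-point energy: by -2.3 kcal/mol. Four in five of 32 counted reactions of the class show a correction from -2.3 kcal/mol to -1.8 kcal/mol, median -2.0 kcal/mol. For a further reaction of the class: its electronic barrier less 2.0 kcal/mol, margin 0.3 kcal/mol: enough in at least four of five counted reactions. Here: 17.1 kcal/mol less 2.0 kcal/mol leaves 15.1 kcal/mol, against 14.8 kcal/mol computed: 0.3 kcal/mol apart, inside the margin.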